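How close can somebody come to this barrier and these bond lengths from the structures alone?

The forecaster had the drawn structures and the bonds that change, and it had no number from the calculation. The reaction as drawn is `n1c(C(F)(F)F)c[c:6]([O-:2])c(n1C(C)(C)C)=O.Fc1ccc([CH2:1][Br:8])cc1>>[c:6]1(cc(nn(c1=O)C(C)(C)C)C(F)(F)F)[O:2][CH2:1]c1ccc(cc1)F.[Br-:8]`. In kind, the step is a displacement of halide from an alkyl halide by an aryloxide.

Let us read the drawing together. In the substrate the formal negative charge stands on O2, and O2 is bonded to C6. In the fluorobenzyl bromide the methylene carbon C1 carries Br8. O2-C1 forms, C1-Br8 breaks, and Br8 leaves as bromide.

From there the forecaster reasoned toward a barrier and two lengths. The forecaster judged that O2 would be a rather poor nucleophile for an oxyanion. It reasoned that the charge on O2 would spread onto the neighbouring ring carbonyl and through the diazine ring, though it was mistaken about the carbonyl, which is cross-conjugated and cannot take that charge by resonance. The trifluoromethyl group should drain that charge further. That should raise the barrier above what a simple alkoxide would need. The forecaster expected the benzylic carbon to push the other way. The ring at C1 should stabilise the transition state by conjugating with the developing orbital at C1. The forecaster concluded that these influences would balance at one figure for the barrier.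

It reasoned that the benzylic transition state would have C1-Br8 stretched past its normal length. The forecaster thought that a stabilised oxyanion would need to approach fairly closely to displace bromide. It judged that O2-C1 would remain longer than a normal ether bond.

Now to the calculation. Coordinates and energies were taken from OrbMol v2 (a neural network potential). The scale is gas-phase electronic energy, from the complex of both partners, if nothing else is said.

For this step the computation gives a barrier of 16.4 kcal/mol, and the blind forecast of 15.0 kcal/mol for the barrier turned out 1.4 kcal/mol too low. The path started from one starting conformer.

Next comes O2-C1, the bond that forms. The product has O2-C1 at 1.47 Å at the product end. The saddle point has O2-C1 measuring 1.98 Å at the saddle point, and the guess of 2.00 Å for O2-C1 proved 0.02 Å too long.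

Stay with that one structure for a moment. GFN2-xTB gave the Wiberg bond orders and the charges. On that scale the structure shows an O2-C1 bond order of 0.33 in the transition state and a C6-O2 bond order of 1.38. Around C1 the optimised geometry shows an angle O2-C1-Br8 of 165° in the transition structure. Between the two reactants, the substrate has given up charge at the transition state, and the fluorobenzyl bromide has taken up charge at the transition state.

That leaves C1-Br8, the bond that breaks. The saddle point carries a C1-Br8 bond order of 0.43 in the transition state. The reactant has C1-Br8 measuring 1.99 Å in the path's first minimum. In the optimised saddle point the computed geometry has a C1-Br8 length of 2.56 Å at the saddle point, and the guess of 2.40 Å for C1-Br8 proved 0.16 Å too short. The potential approximates ωB97M-V with def2-TZVPD.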